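`O[C:9](O)=[O:7].C/[CH:2]=[CH:3]/[OH:8]`

O8-H8. That is the hydroxyl bond of the enol `C/C=C/O`, and I mark it as a bond that breaks. The partner is `O=C(O)O`, one carbon with three oxygens around it. I write both with labels: `O[C:9](O)=[O:7]` and `C/[CH:2]=[CH:3]/[OH:8]`. I read the acid. C9 is its carbon. O7 is its doubly bonded oxygen. Two hydroxyl groups sit beside O7 on C9, and they bear no label. I read the enol. Methyl group, C2, C3, O8, H8, all in a row. The double bond lies between C2 and C3. I commit to the opening step: in step 1 C9-C2 and O7-H8 form and O8-H8 breaks.

I count the atoms that take part. C9, O7, H8, O8, C3, C2. Six atoms. At the saddle point the reacting atoms form a ring of six. H8 is bonded to O8 in the reactant and to O7 in the product.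

How far has each bond come at that saddle point? I need a definition before any number: by bond order is meant the Wiberg bond order in the IAO basis, by charge the IAO charge, at B3LYP-D3(BJ)/def2-SVP on the data set's geometries. The new carbon-carbon contact shows C9-C2 measuring 2.07 Å at the saddle point of step 1, with a bond order of 0.41 for C9-C2. Where does H8 sit between its two oxygens? The optimised structure has O7-H8 measuring 1.20 Å and O8-H8 measuring 1.22 Å. Alongside these lengths stand a bond order of 0.44 for O7-H8 and a bond order of 0.42 for O8-H8.

The other bonds of the ring change too. C2-C3 drops to a single bond. C3-O8 rises to a double bond. C9-O7 drops to a single bond. At the saddle point I find a bond order of 1.37 for C2-C3, a bond order of 1.43 for C3-O8 and a bond order of 1.31 for C9-O7.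

What molecule does that give? It gives `CC(C=O)C(O)(O)O`, with labels `C[CH:2]([C:9](O)(O)[OH:7])[CH:3]=[O:8]`. I read it off. C2 is a saturated carbon with four neighbours: the methyl group, a hydrogen, C3 and C9. C3 and O8 make an aldehyde group. C9 carries three hydroxyl groups, and one of them is O7 with the former H8. The methyl group stays on C2. The drawing holds no ring. Two molecules have become one. I accept this structure and turn to the next step.

Which of several like atoms carries a label into the next step is our convention, no finding; otherwise an atom keeps its label throughout.

Three hydroxyl oxygens sit on C9, alike in the drawing. The label O7 marks one of them. I commit: in step 2 C3-O7 forms and C2-C3 and C9-O7 break. The atoms that take part are C3, O7, C9 and C2. At the saddle point the reacting atoms form a ring of four. The hydroxyl group of O7 changes its carbon: it is bonded to C9 in the reactant and to C3 in the product.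

How far is each of these bonds at this saddle point? The computed geometry has C3-O7 at 1.67 Å and C2-C3 at 1.64 Å and C9-O7 at 2.13 Å at the saddle point of step 2. In bond orders I get a bond order of 0.60 for C3-O7, a bond order of 0.78 for C2-C3 and a bond order of 0.22 for C9-O7. One bond of the ring is left. C9-C2 rises to a double bond. For it the saddle point shows a bond order of 1.06 for C9-C2.

What comes out? The products are `CC=C(O)O` and `O=CO`, with labels `C[CH:2]=[C:9](O)O` and `[OH:7][CH:3]=[O:8]`. In the former, C2 is doubly bonded to C9, and C9 keeps its two unlabelled hydroxyl groups. The methyl group stays on C2. In the latter, C3 bears O8 as its carbonyl oxygen and O7 as its hydroxyl oxygen. The aldehyde hydrogen stays on C3. One molecule has become two.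

From the first structure to the last, by the labels: C9-C2, O7-H8 and C3-O7 are there at the end and were not at the start; O8-H8, C2-C3 and C9-O7 were there at the start and are not at the end.

That is the chemistry. What is open? How high is each saddle point? Where does the middle molecule lie? Where does the last side lie?

At B3LYP-D3/TZVP in the gas phase, all energies are electronic energies, without zero-point or thermal corrections; a barrier counts from the side before its step, each molecule optimised on its own. Bond orders and charges are ours, at B3LYP-D3(BJ)/def2-SVP on the RGD1 data set's geometries; the energies, at B3LYP-D3/TZVP, are the set's own; it tied each saddle point to its reaction by a trained classifier and reports no path followed from any of them at a DFT level. We have joined these steps, which the data set holds as separate entries: one entry's product is the next entry's reactant, and its energies in the two entries agree within 0.05 kcal/mol. The numbers do not say that a molecule would take this road. Step by step, in kcal/mol from the starting molecules, a minus sign for below: barrier 12.2, saddle point 12.2, product -13.6; barrier 45.9, saddle point 32.3, products 1.7.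

I want to see how one height is made: the product of step 1 lies 13.6 kcal/mol below the starting molecules; step 2's barrier is 45.9 kcal/mol; so its saddle point lies 32.3 kcal/mol above the starting molecules. For the top of the profile: the highest point of this chain is the saddle point of step 2, 32.3 kcal/mol above the starting molecules. On the rise: the largest rise from a point of this chain to a later saddle point is 45.9 kcal/mol, from the product of step 1 to the saddle point of step 2. For the last side: this chain ends 1.7 kcal/mol above the starting molecules. From the middle molecule I ask about both exits: from the product of step 1 the way back is lower than the way on: 25.8 kcal/mol back over step 1's saddle point, 45.9 kcal/mol on over step 2's. My closing entry: step 2 has the largest barrier, 45.9 kcal/mol, which is also the largest rise to any later saddle point: judged by electronic energy, it is the slowest step of this chain.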